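`CCC1(CC)C[C:8]([C:5](=[O:2])[O-:4])([N+:3](=[O:6])[O-:7])C1`

You asked: how high is the barrier of this step, and from where is it counted?

Let us take it slowly and begin with the drawing. The molecule is built on a four-membered ring of carbons, and one ring carbon bears two ethyl groups. C8 stands one ring carbon away from that centre. C8 carries a carboxylate, made of C5 with O2 and O4, and a nitro group, made of N3 with O6 and O7.

Here is the step in full: `CCC1(CC)C[C:8]([C:5](=[O:2])[O-:4])([N+:3](=[O:6])[O-:7])C1>>CCC1(CC)C[C:8](=[N+:3]([O-:6])[O-:7])C1.[C:5](=[O:2])=[O:4]`

As drawn, from left to right, this step is a loss of carbon dioxide from a nitroacetate anion.

Now compare the two sides atom by atom. C5-C8 breaks, O4-C5 rises to a double bond, C8-N3 rises to a double bond, and N3-O6 drops to a single bond.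

What might one look for before any calculation? The forecaster reasoned that the electron pair of C5-C8 would stay on C8 and pass into the nitro group. It thought the nitro group an excellent receiver for that pair. The forecaster expected the two groups on C8 to repel each other. It expected the barrier to lie below that of an ordinary alkyl carboxylate. It also expected a downhill reaction in electronic energy. The forecaster reasoned that carbon dioxide should bring strong bonds. It argued that the charge of the product should be delocalized and that the repulsion at C8 should be released.

Before any energy, fix the convention: the setting, unless another is named: electronic energy, ωB97M-V/def2-TZVP//B3LYP-D3(BJ)/ma-def2-SVP (with p functions on hydrogen), a conductor-like polarizable continuum model of water, with a barrier measured from the reactant at its lowest located minimum; the geometries were optimised in that medium too. The calculation gives the step a barrier of 19.7 kcal/mol at ωB97M-V/def2-TZVP//B3LYP-D3(BJ)/ma-def2-SVP (with p functions on hydrogen) in a conductor-like polarizable continuum model of water, in electronic energy, above the reactant at its lowest located minimum.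

The blind forecast of 17.0 kcal/mol for the barrier in electronic energy above the reactant at its lowest located minimum at ωB97M-V/def2-TZVP//B3LYP-D3(BJ)/ma-def2-SVP (with p functions on hydrogen) in a conductor-like polarizable continuum model of water proved 2.7 kcal/mol too low.

There is a second place to start the count: the structure that the path itself reaches on the reactant side. That count comes to a barrier of 19.8 kcal/mol at ωB97M-V/def2-TZVP//B3LYP-D3(BJ)/ma-def2-SVP (with p functions on hydrogen) in a conductor-like polarizable continuum model of water, in electronic energy, above the minimum at the reactant end of the path.

Next, stay on the same structures and change the level. The geometry's own level gives a barrier of 15.6 kcal/mol at B3LYP-D3(BJ)/ma-def2-SVP (with p functions on hydrogen) in a conductor-like polarizable continuum model of water, in electronic energy, above the reactant at its lowest located minimum. Two further levels give a barrier of 17.8 kcal/mol at M06-2X/def2-TZVP//B3LYP-D3(BJ)/ma-def2-SVP (with p functions on hydrogen) in a conductor-like polarizable continuum model of water, in electronic energy, above the reactant at its lowest located minimum and a barrier of 18.0 kcal/mol at ωB97X-D/def2-TZVP//B3LYP-D3(BJ)/ma-def2-SVP (with p functions on hydrogen) in a conductor-like polarizable continuum model of water, in electronic energy, above the reactant at its lowest located minimum.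

Last, where does the step lead? The step ends with a 13.9 kcal/mol reaction energy at ωB97M-V/def2-TZVP//B3LYP-D3(BJ)/ma-def2-SVP (with p functions on hydrogen) in a conductor-like polarizable continuum model of water, in electronic energy, between the minima at the two ends of the path. The same path carries an 11.6 kcal/mol reaction energy at B3LYP-D3(BJ)/ma-def2-SVP (with p functions on hydrogen) in a conductor-like polarizable continuum model of water, in electronic energy, between the minima at the two ends of the path. The calculation also finds a 17.5 kcal/mol reaction energy at ωB97M-V/def2-TZVP//B3LYP-D3(BJ)/ma-def2-SVP (with p functions on hydrogen) in a conductor-like polarizable continuum model of water, in electronic energy, between the separate, relaxed molecules of the two sides.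

The blind forecast of -10.0 kcal/mol for the reaction energy in electronic energy between the separate, relaxed molecules of the two sides at ωB97M-V/def2-TZVP//B3LYP-D3(BJ)/ma-def2-SVP (with p functions on hydrogen) in a conductor-like polarizable continuum model of water proved 27.5 kcal/mol too low.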